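Student: How does the five-membered ring in `Cc1c(O)[nH]n(C)c1=O` contract to a three-membered one, and how high is the climb?

Start with what the drawing shows. In the labelled reactant `C[c:7]1[c:3](O)[nH][n:9](C)[c:6]1=[O:4]`, N9 carries a methyl group and sits in the ring between the nitrogen that bears a hydrogen and the carbonyl carbon C6. C6 carries the oxygen O4 and is joined to C7, which has a methyl group of its own. C7 is joined to C3, and C3 carries the hydroxyl group and is bonded to the nitrogen that bears the hydrogen. In the product `C[C:7]([C@@:3]1(O)N[N:9]1C)=[C:6]=[O:4]`, C3 sits in a ring of three atoms with both nitrogens, and C7, C6 and O4 stand in a row of cumulated double bonds outside that ring. Two bonds tell the story: N9-C3 forms and N9-C6 breaks. The atoms N9, C3, C7 and C6 make up the ring of four atoms through which the change runs.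

A forecaster who saw only the structures reasoned as follows. The forecaster argued that the flat conjugated ring gives up its delocalization and that the product side collects a small ring and a ketene. It reasoned that such a costly product should place the transition state late. The forecaster judged the cleavage at the carbonyl carbon to be the demanding event, so it expected N9-C6 to change ahead of N9-C3. It thought that N9 would need to swing through an arc once released, so the closure should come as a distinct second stage through one transition state. From the lost conjugation and the two costly groups it guessed a figure for the barrier.

Now walk along the path. Two conventions are needed: by bond order is meant the Wiberg bond order in the IAO basis, by charge the IAO charge, and what follows is electronic energy at B3LYP-D3(BJ)/def2-SVP in the gas phase wherever nothing else is named, with each barrier counted from the minimum at the reactant end of the path.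

Look at N9 on the way up and ask how close it stands to each of its two carbon partners. 25% into the stretch of the path in which the bonds change, the electronic energy at B3LYP-D3(BJ)/def2-SVP in the gas phase stands at 72.0 kcal/mol above the minimum at the reactant end of the path; N9-C3 is 1.98 Å long (bond order 0.15), N9-C6 is 1.59 Å long (0.79).

Where does the top lie? The calculation places it as follows: the transition state comes at 42% of the stretch of the path in which the bonds change. For the climb the calculation gives an 82.1 kcal/mol barrier in electronic energy above the minimum at the reactant end of the path at B3LYP-D3(BJ)/def2-SVP in the gas phase. Beside it stands a 79.6 kcal/mol barrier in electronic energy above the minimum at the reactant end of the path at ωB97M-V/def2-TZVP//B3LYP-D3(BJ)/def2-SVP in the gas phase. On the height: the blind forecast of 60.0 kcal/mol for the barrier in electronic energy above the minimum at the reactant end of the path at B3LYP-D3(BJ)/def2-SVP in the gas phase came out 22.1 kcal/mol too low. On the place of the top: the blind forecast that the transition state would be late does not hold: judged by how far the bond changes have come, the transition state is central.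

Beyond the top, look at the same two distances from N9 again, and at the energy. 75% into the stretch of the path in which the bonds change, the electronic energy at B3LYP-D3(BJ)/def2-SVP in the gas phase stands at 71.8 kcal/mol above the minimum at the reactant end of the path; N9-C3 is 1.45 Å long (bond order 0.88), N9-C6 is 2.06 Å long (0.24).

What about the sequence of the two bonds? The calculation gives a midpoint for each: N9-C3 is half changed at 41% of the stretch of the path in which the bonds change, and N9-C6 is half changed at 48% of that stretch. On the sequence: the blind forecast that N9-C6 would change before N9-C3 along the path is one that these numbers lean against: they put N9-C3 ahead, though not by enough on every measure for a firm call. On the number of stages: the forecast that the path would run in two stages does not hold: the path has a single stage.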